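Student: In `C[CH2:4][NH:3][CH:9](O)[CH2:5]O>>C/[CH:4]=[NH+:3]/[CH-:9]O.O[CH3:5]`, how does methanol come off the amino diol, and in which order do the bonds go?

Tutor: Let us begin with the bonds. C9-C5 breaks, C4-H4 breaks, and C5-H4 forms. To see what that means, read the reactant, `C[CH2:4][NH:3][CH:9](O)[CH2:5]O`. The nitrogen N3 sits between two carbons. On one side is C4, the methylene carbon of the ethyl group, which carries H4. On the other side is C9, which bears a hydroxyl group and is bonded to C5, the carbon of the hydroxymethyl group. So C5 has to let go of C9 and pick up a hydrogen that starts out on C4, on the opposite side of the nitrogen.

Now the products. The hydroxymethyl group leaves with H4 as methanol, `O[CH3:5]`. What remains is `C/[CH:4]=[NH+:3]/[CH-:9]O`, drawn with a double bond between C4 and N3, a positive formal charge on N3 and a negative formal charge on C9.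

The drawings leave several things open. Where on the path does the transition state lie? Does the hydrogen leave C4 while it arrives at C5, or are these separate events? How does the carbon-carbon cleavage relate to the loss of the hydrogen from C4? And how high is the barrier?

Two conventions come before any number. For the bonding, the charges are IAO charges and the bond orders are of Wiberg's kind, in the IAO basis. For the energies, barriers are counted from the minimum at the reactant end of the path; unless something else is named they are given in electronic energy, in the gas phase, at B3LYP-D3(BJ)/def2-SVP.

Let us walk along the path from the reactant end. At our opening stop, look at the distance between C9 and C5, and then at where H4 stands relative to its two carbons: at 27% of the stretch of the path in which the bonds change the electronic energy at B3LYP-D3(BJ)/def2-SVP in the gas phase is 46.8 kcal/mol above the minimum at the reactant end of the path, with C5-H4 at 2.12 Å (bond order 0.03), C9-C5 at 2.21 Å (0.66), C4-H4 at 1.10 Å (0.91).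

Next, the position of the saddle point. In the calculation, the transition state lies at 71% of the stretch of the path in which the bonds change. Measured in another way, judged by how far the bond changes have come, the transition state is central.

What about the two bonds to H4? The computed bond orders say that along the path C5-H4 and C4-H4 change together. You can locate this on the path as well: C5-H4 reaches half of its change at 72% of the stretch of the path in which the bonds change, and C4-H4 reaches half of its change at 72% of that stretch.

And the bond between the two carbons? Here C9-C5 reaches half of its change at 50% of that stretch. As for its relation to the hydrogen's departure, along the path C4-H4 lags behind C9-C5. Does the path pause anywhere in between? The energy profile shows that the path has a single stage.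

Now the height of the climb. The path's own top corresponds to a barrier in electronic energy above the minimum at the reactant end of the path at B3LYP-D3(BJ)/def2-SVP in the gas phase that comes to 72.5 kcal/mol. A single-point energy on the same geometries yields a barrier in electronic energy above the minimum at the reactant end of the path at ωB97M-V/def2-TZVP//B3LYP-D3(BJ)/def2-SVP in the gas phase that comes to 83.2 kcal/mol.

Finally, go on to the product end of the stretch. Look once more at the same three atom pairs, and ask where H4 now belongs and what is left between C9 and C5: at 99% of the stretch of the path in which the bonds change the electronic energy at B3LYP-D3(BJ)/def2-SVP in the gas phase is 55.4 kcal/mol above the minimum at the reactant end of the path, with C5-H4 at 1.11 Å (bond order 0.88), C9-C5 at 2.81 Å (0.03), C4-H4 at 1.93 Å (0.07).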